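Notes to self on `C[CH:3]([C-:8]=[NH2+:1])[CH3:9]>>C/[CH:3]=[C:8](\[NH2:1])[CH3:9]`. On seeing the structures, the forecaster thought of the reactant as a carbene carrying an amino group. The forecaster reasoned that the lone pair on nitrogen would feed the empty orbital on C8.

What the drawings show: `C[CH:3]([C-:8]=[NH2+:1])[CH3:9]` has C3 bonded to C8, to the methyl carbon C9 and to a second methyl group, and C8 is drawn with a double bond to N1. In `C/[CH:3]=[C:8](\[NH2:1])[CH3:9]` the methyl carbon C9 sits on C8. So C9-C3 breaks and C9-C8 forms. C8-C3 rises to a double bond, and C8-N1 drops to a single bond. The three reacting carbons C3, C8 and C9 make a ring of three atoms at the transition state.

Now the reasoning toward the barrier. The forecaster argued that the amino group would be what keeps the barrier from being small. It reasoned that the orbital on C8 would be largely filled by nitrogen, so that the arriving methyl group would have to push that stabilisation aside. The forecaster thought that methyl should shift less readily than hydrogen, since bridging two centres would need a directional carbon orbital. The methyl groups on C3 were expected to help a bit, by weakening the bond that breaks and by supporting positive character on C3.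

For the geometry, the forecaster pictured a three-centre bridge with C9 roughly between C3 and C8. It expected the breaking bond to be stretched and the forming bond to be the longer of the two partial bonds. The forecaster judged that the product should be considerably more stable than the reactant, so that the transition state should not be late. With two partial bonds of comparable length, the forecaster concluded that the transition state would be central.

The energies are electronic energies at B3LYP-D3/TZVP in the gas phase, each side as the set optimised it: the energies and the saddle point come from the RGD1 data set, which assigned the saddle point to this reaction with a trained classifier and reports no path followed from it at a DFT level. Ours are the bond orders (Wiberg, IAO basis) and the IAO charges, at B3LYP-D3(BJ)/def2-SVP on the set's geometries.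

Geometry of the bridge comes up ahead of the energies. For the new bond, the optimised saddle point has C9-C8 at 1.89 Å at the transition state. Verdict for that bond: the forecast of 2.05 Å for C9-C8 came out 0.16 Å too long. The bond to C3 comes next, and the same structure shows C9-C3 at 1.98 Å. The forecast of 1.95 Å for C9-C3 came out 0.03 Å too short, which counts as a hit.

Then the bond orders, to see how the methyl carbon is shared. The calculation finds a C9-C8 bond order of 0.52 and a C9-C3 bond order of 0.48. The two bonds that only change their order show a C8-C3 bond order of 1.41 and a C8-N1 bond order of 1.29. As shares of the change: C9-C8 has made 50% of its change in bond order, and C9-C3 has made 52% of its change in bond order. Worth noting beside these is a synchronicity of 0.97 at the transition state. On where the saddle point stands between the two sides: the blind forecast that the transition state would be central holds: this is a central transition state.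

Energies to close. From reactant to product the step has a reaction energy of -35.2 kcal/mol. For the way back there is a 77.5 kcal/mol reverse barrier above the product. In the forward direction the computed climb is a barrier above the reactant that comes to 42.3 kcal/mol. As for the height: the blind forecast of 32.0 kcal/mol for the barrier came out 10.3 kcal/mol too low.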